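`FC(F)(F)[C@H]1C[C@H:3]2[CH:2]=[N:1][C@@H:7]1[N:8]=[N:9]2>>FC(F)(F)[C@H]1C[CH:3]=[CH:2][N:1]=[CH:7]1.[N:9]#[N:8]`

`C1C[C@H:7]2[N:8]=[N:9][C@@H:3]1[CH:2]=[N:1]2>>C1C[CH:7]=[N:1][CH:2]=[CH:3]1.[N:9]#[N:8]`

Taken from left to right as drawn, each of the two reactions is a retro-Diels-Alder loss of dinitrogen from the bridged adduct of an azine and an alkene or allene.

The trifluoromethyl member and the hydrogen member share their reacting atoms and their bond changes. The left-hand side of each reaction holds one bridged molecule with bridgeheads C3 and C7, joined through C2 and N1, through N8 and N9, and through a third bridge of two carbons. The right-hand side of each holds two molecules: dinitrogen and a six-membered ring of five carbons and one nitrogen. Two bonds break, C3-N9 and N8-C7, and no new pair of atoms is joined. Of the bonds that remain, C3-C2 rises to a double bond, C7-N1 rises to a double bond, N8-N9 rises to a triple bond, and N1-C2 drops to a single bond. The one changed group stands on the third bridge: on the carbon bonded to C7, the trifluoromethyl member carries a trifluoromethyl group where the hydrogen member carries a hydrogen atom. A methylene carbon separates that carbon from C3. On the right-hand side, the carbon bearing the group is again bonded to C7 and again separated from C3 by the methylene carbon, which places the group next to an atom whose bonds change on both sides.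

The reaction energies compared are electronic ones, from the single level B3LYP-D3(BJ)/def2-SVP; a difference of 1.0 kcal/mol or less is too close to call; above that, the lower reaction energy is the more negative or less positive one; for both members the reaction energy is taken between the separate, relaxed molecules of the two sides, right-hand side less left-hand side; the structures of reactants and products were optimised once, in the gas phase, and both media use them.

For the reaction energy in the gas phase the calculation returns -31.5 kcal/mol for the trifluoromethyl member and -30.2 kcal/mol for the hydrogen member; the two differ by 1.3 kcal/mol, with the trifluoromethyl member the lower.

The trifluoromethyl member's reaction energy in a conductor-like polarizable continuum model of toluene amounts to -29.8 kcal/mol, the hydrogen member's to -28.6 kcal/mol, so that the trifluoromethyl member lies 1.2 kcal/mol lower.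

The difference, the hydrogen member's reaction energy less the trifluoromethyl member's, is itself a reaction energy: that of a formal exchange, the hydrogen member's reaction run forwards and the trifluoromethyl member's run backwards.

From the gas phase to the conductor-like model of toluene, +1.7 kcal/mol is the shift of the trifluoromethyl member's reaction energy and +1.6 kcal/mol that of the hydrogen member's; that takes the difference from +1.3 kcal/mol to +1.2 kcal/mol: a change of 0.1 kcal/mol.

From 385 reactions of this class 416 pairs were formed and counted: this change of medium shifts a reaction energy by 1.3 kcal/mol and the difference within a pair by 0.2 kcal/mol, median sizes; in eight pairs out of ten the difference changes by at most 0.4 kcal/mol; a lower member is named in the gas phase in 191 pairs; in the conductor-like model of toluene that member stays lower in 179, gives way in none, and the call is too close in 12; the pairs counted for the class include this pair.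

Given a further pair from this class, take the difference in the conductor-like model of toluene to be its value in the gas phase: within 0.4 kcal/mol of that value eight times out of ten; the ranking is kept in 179 of 191 ranked pairs; single reaction energies are shifted at least twice as much, 1.3 kcal/mol against 0.2 kcal/mol in the median; the 0.4 kcal/mol reflects how the differences scatter, not how accurate the continuum model is.

For this pair the rule is off by 0.1 kcal/mol, a miss within the 0.4 kcal/mol that covers eight pairs in ten; the trifluoromethyl member stays the lower member, in the gas phase and in the conductor-like model of toluene.

How often such an estimate holds was counted on some computed cases of the class; for further cases it may hold less often.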